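In `FC(F)(F)[C:4]#[N+:1][O-:5].c1coc([CH:7]=[O:9])n1>>FC(F)(F)[C:4]1=[N:1][O:5][C@@H:7](c2ncco2)[O:9]1`, the bonds that have to be made are C4-O9 and O5-C7, and the bonds drawn with a new order are C4-N1 and O9-C7. The step drawn here, read from left to right, is a 1,3-dipolar cycloaddition of a nitrile oxide to a carbonyl group.

The nitrile oxide is `[O-:5][N+:1]#[C:4]C(F)(F)F`. Its reacting chain runs C4, N1, O5: C4 is tied to N1 by a triple bond, N1 is tied to O5 by a single bond, and the drawing puts a formal positive charge on N1 and a formal negative charge on O5. C4 carries one substituent, the trifluoromethyl group, and the carbon of that group stands outside the list of changing bonds. O5 is bonded to N1 alone.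

The carbonyl compound is the aldehyde `[O:9]=[CH:7]c1ncco1`. C7 carries a hydrogen, is doubly bonded to O9, and is attached to an oxazole ring at the carbon between the ring oxygen and the ring nitrogen. O9 is bonded to C7 alone. The atoms of the oxazole ring bear no labels, and none of its bonds stands among those that change.

Two bonds form. C4-O9 forms between the carbon end of the chain and the carbonyl oxygen, and O5-C7 forms between the oxygen end of the chain and the carbonyl carbon. O9-C7 drops to a single bond. O5-N1 is drawn as a single bond on both sides of the arrow.

The product `FC(F)(F)[C:4]1=[N:1][O:5][C@@H:7](c2ncco2)[O:9]1` holds a new ring of C4, N1, O5, C7 and O9, in which C4-N1 is a double bond and N1 and O5 bear no formal charge. C4 keeps the trifluoromethyl group, and C7, bearing the hydrogen and the oxazole ring, is a stereocentre drawn in one configuration.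

Counted from the separated molecules; in this class two molecules meet at the saddle point; all at B3LYP-D3(BJ)/def2-SVP, geometries and harmonic frequencies too, as ideal gases at 298.15 K and 1 atm each. The Gibbs free energy of activation is the electronic barrier plus the changes in zero-point energy and thermal enthalpy, plus the entropy term, which is minus the temperature times the change in entropy. This reaction's barrier: 11.3 kcal/mol in electronic energy, 24.5 kcal/mol in free energy; the correction is +13.2 kcal/mol. By itself the entropy term is +13.1 kcal/mol: two molecules that moved freely are one unit at the saddle point, and that motion is now vibration. In the 47 reactions counted for this class the median correction is +13.7 kcal/mol, four in five from +12.7 kcal/mol to +14.8 kcal/mol; here it lies inside that range. For a further reaction of the class: its electronic barrier plus 13.7 kcal/mol, margin 1.1 kcal/mol: enough in at least four of five counted reactions. Here: 25.0 kcal/mol by the sum, 24.5 kcal/mol by the calculation: 0.5 kcal/mol apart, inside the margin.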